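`CS[C:5]1=[CH:8][C@@H:3]2[C:10](=O)[O:1][C@H:2]1[CH:9]=[C:7]2C(F)(F)F>>O=[C:10]=[O:1].CS[c:5]1[cH:2][cH:9][c:7](C(F)(F)F)[cH:3][cH:8]1`

`CS[C:5]1=[CH:8][C@@H:3]2[C:10](=O)[O:1][C@H:2]1[CH:9]=[C:7]2c1ccccc1>>O=[C:10]=[O:1].CS[c:5]1[cH:2][cH:9][c:7](-c2ccccc2)[cH:3][cH:8]1`

One class holds both reactions shown: taken from left to right as drawn, either one is a retro-Diels-Alder loss of carbon dioxide from the bicyclic adduct of a 2-pyrone and an alkyne.

The two structures differ at C7 alone: the trifluoromethyl member carries a trifluoromethyl group on that atom, the phenyl member a phenyl group. On the left-hand side of each reaction stands one bicyclic molecule. Its bridgehead carbons C2 and C3 are joined by three bridges: the lactone bridge O1-C10, the alkene bridge C5-C8 with a methylthio group on C5, and the alkene bridge C7-C9. On the right-hand side stand two molecules: carbon dioxide, which holds C10 and O1, and a para-disubstituted benzene ring. Two bonds break in both reactions, C3-C10 and C2-O1. O1-C10 rises to a double bond. The carbons C2, C3, C5, C7, C8 and C9 make up the benzene ring: C3-C7, C3-C8, C2-C9 and C2-C5 gain double-bond character, and C7-C9 and C5-C8, the double bonds of the left-hand side, are bonds of that ring on the right-hand side. On the left-hand side the varied group stands on C7, an end of C3-C7 and C7-C9. C7 is bonded to C3, an atom of the breaking bond C3-C10, and lies two bonds from C2, an atom of the breaking bond C2-O1. On the right-hand side the group stands on the ring carbon C7, opposite C5, with C3 and C9 as its ring neighbours.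

Structures are not part of the comparison: reactants and products are those of B3LYP-D3(BJ)/def2-SVP, and so are the harmonic frequencies; neither the level nor the medium changes: each number is a reaction energy at B3LYP-D3(BJ)/def2-SVP in the gas phase; right-hand side less left-hand side, taken between the separate, relaxed molecules of the two sides: that is either member's reaction energy; lower means further towards the negative; at 1.0 kcal/mol or less apart, two reaction energies are too close to call; free energy is meant at 298.15 K, with each molecule as an ideal gas at 1 atm; where one molecule becomes two, vibration is traded for the free motion of a further molecule, and the entropy so gained puts the reaction energy in free energy below the electronic one.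

The reaction energies in electronic energy are -46.1 kcal/mol (the trifluoromethyl member) and -45.6 kcal/mol (the phenyl member): a difference of 0.5 kcal/mol, too close to call.

In free energy the trifluoromethyl member shows a reaction energy of -60.3 kcal/mol, the phenyl member one of -58.5 kcal/mol: a difference of 1.8 kcal/mol, and the trifluoromethyl member lies lower.

Run the phenyl member's reaction forwards and the trifluoromethyl member's backwards, on paper: the energy of that exchange is the phenyl member's reaction energy less the trifluoromethyl member's.

The trifluoromethyl member's reaction energy shifts by -14.2 kcal/mol between electronic energy and free energy; the phenyl member's shifts by -12.9 kcal/mol; the difference was +0.5 kcal/mol and becomes +1.8 kcal/mol: a change of 1.3 kcal/mol.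

In this class, where 326 pairs of 245 reactions are counted, a pair's difference changes by a median of 0.4 kcal/mol, against 13.4 kcal/mol for a reaction energy alone, both as sizes; in eight pairs out of ten the change is 0.8 kcal/mol or less; for the 247 pairs that can be ranked in electronic energy, the ranking in free energy is the same in 213, reversed in none and too close to call in 34; this pair is one of the pairs counted for the class.

If a further pair from the class is to be judged, the difference in electronic energy is kept as the estimate in free energy, with 0.8 kcal/mol either way covering eight cases out of ten; of the 247 ranked pairs the ranking survives in 213; a difference changes by 0.4 kcal/mol in the median, a reaction energy on its own shifts by 13.4 kcal/mol: at least twice as much; whether the harmonic treatment is right in itself, these counts do not say.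

For this pair the rule is off by 1.3 kcal/mol, a miss outside the 0.8 kcal/mol that covers eight pairs in ten; the call is too close in electronic energy; in free energy the lower reaction energy belongs to the trifluoromethyl member.

How often such an estimate holds was counted on some computed cases of the class; for further cases it may hold less often.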